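Let us put the step on the board and read it slowly: `CS(=O)(=O)[N:8]=[N+:6]=[N-:3].FC(F)C[C:1]#[CH:9]>>CS(=O)(=O)[n:8]1[n:6][n:3][cH:9][c:1]1CC(F)F`. On the left, N8 carries the methylsulfonyl group directly and is joined to N6, and N6 is joined to the end atom N3. In the other molecule, C9 is the alkyne end and keeps its hydrogen. C1 carries a methylene group, and beyond that methylene sit the two fluorines of the difluoromethyl end. Partner A is `CS(=O)(=O)[N:8]=[N+:6]=[N-:3]`, which bears N3, N6 and N8, and partner B is `[CH:9]#[C:1]CC(F)F`, which bears C1 and C9.

The step drawn here, read from left to right, is a 1,3-dipolar cycloaddition of an azide to an alkyne.

On the right we see a five-membered ring of three nitrogens and two carbons. Reading round it, N8 is now bonded to C1 and N3 to C9, and those are the two bonds that form. The sulfonyl group stays on N8, so it ends up on the ring atom next to the carbon with the side chain. Two further bonds deserve a place on the board: C1-C9, drawn triple on the left, and N6-N3, drawn double.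

We have several open questions. How long are the forming bonds at the saddle point, and how far has the system travelled from the starting molecules? Which partner gives electrons? What does it cost to bend each partner into shape? How high is the climb, and where does the step end?

Let us take the geometry to begin with. The optimised structure has N8-C1 at 2.23 Å and N3-C9 at 2.12 Å at the transition state. For comparison, the finished ring holds N8-C1 at 1.38 Å at the product end of the path and N3-C9 at 1.37 Å.

To say how far the bonds have come, we need a definition: charges are IAO charges and bond orders are Wiberg bond orders in the IAO basis, at B3LYP-D3(BJ)/def2-SVP. On that footing, the two forming bonds have made 22% of their change in bond order on average at the transition state, and we read off a synchronicity of 0.88 at the transition state. The transition state is early. The path has a single stage. What of the two bonds drawn as multiple? We find N6-N3 with a bond order of 2.13 at the transition state and C1-C9 with a bond order of 2.53.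

Now the electrons, and we start from the frontier orbitals. The gap from the HOMO of partner A to the LUMO of partner B at B3LYP-D3(BJ)/def2-SVP, 8.9 eV, is larger than the gap from the HOMO of partner B to the LUMO of partner A at B3LYP-D3(BJ)/def2-SVP, 5.7 eV. Turning to the charges, partner A has taken up 0.07 e of charge at the transition state, and partner B has given up 0.07 e of charge at the transition state.

Next we turn to energies, and we fix the convention: what follows is electronic energy at ωB97M-V/def2-TZVP on geometries from B3LYP-D3(BJ)/def2-SVP in the gas phase, with each barrier counted from the separated molecules, wherever nothing else is named. For the height of the climb, the calculation gives a barrier of 18.5 kcal/mol above the separated molecules, in electronic energy at ωB97M-V/def2-TZVP//B3LYP-D3(BJ)/def2-SVP in the gas phase.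

What about the price of bending each partner? The electronic distortion energy of partner B at B3LYP-D3(BJ)/def2-SVP in the gas phase, 8.1 kcal/mol, is smaller than that of partner A, 22.6 kcal/mol. We can write the whole balance on the board: the 22.6 kcal/mol of electronic energy to distort partner A, the 8.1 kcal/mol of electronic energy to distort partner B and the electronic interaction energy of -20.4 kcal/mol between them add up to the barrier of 10.3 kcal/mol in electronic energy above the separated molecules at B3LYP-D3(BJ)/def2-SVP in the gas phase.

That leaves the end of the step, with the ring closed and the molecules relaxed. In the calculation, the step ends with a reaction energy of -65.8 kcal/mol between the separate, relaxed molecules of the two sides, in electronic energy at ωB97M-V/def2-TZVP//B3LYP-D3(BJ)/def2-SVP in the gas phase.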